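As drawn, the reactant `[CH3:3][CH:9]([OH:6])C(C)(C)[C:1](N)=[O:4]` carries two functional groups on either side of one quaternary carbon that bears two methyl groups. On one side stands the amide carbon C1, bonded to an amino group and doubly bonded to O4. On the other side stands C9, a carbon that bears one hydrogen, the hydroxyl oxygen O6 with its hydrogen H6, and the methyl carbon C3. In the product `[CH3:3][C:1](N)([OH:4])C(C)(C)[CH:9]=[O:6]` the methyl group stands on C1 and the hydrogen on O4. Two bonds form, C3-C1 and O4-H6, and two bonds break, C9-C3 and O6-H6. Along with them, C9-O6 rises to a double bond and C1-O4 drops to a single bond. The reacting atoms close a ring of six atoms at the transition state.

From the structures alone, the forecaster reasoned that a methyl group has neither a lone pair nor a pi system to support it in a bridging position. It reasoned that the breaking carbon-carbon bond would find only weak compensation in the forming one, so the barrier should be very costly. The forecaster judged that the quaternary carbon would keep the two ends close without easing the electronic cost. The product was expected to lie above the reactant in energy, and the transition state should therefore come late. The forecaster thought that the hydrogen shift would be cheap beside the methyl shift. It expected the methyl migration to fill the ascent and the hydrogen transfer to be completed on the descent, so that the path would run in two stages. Within the hydrogen transfer, O6-H6 was expected to lengthen before O4-H6 is established.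

Two conventions are needed for what follows: energies are given in electronic energy at B3LYP-D3(BJ)/def2-SVP in the gas phase, unless something else is named, and a barrier is counted from the minimum at the reactant end of the path. Further, charges are IAO charges and bond orders are Wiberg bond orders in the IAO basis.

The place to look on the way up is the hydrogen H6 between its two oxygens, beside the methyl carbon C3 between its two carbons: at 25% of the stretch of the path in which the bonds change the electronic energy at B3LYP-D3(BJ)/def2-SVP in the gas phase is 49.0 kcal/mol above the minimum at the reactant end of the path, with C3-C1 at 2.45 Å (bond order 0.05), O4-H6 at 1.44 Å (0.22), C9-C3 at 2.04 Å (0.78), O6-H6 at 1.04 Å (0.64). Where does the top of the path lie? In the calculation, the transition state lies at 53% of the stretch of the path in which the bonds change. The climb comes out as a barrier of 71.3 kcal/mol in electronic energy above the minimum at the reactant end of the path at B3LYP-D3(BJ)/def2-SVP in the gas phase. Single-point refinement on the same geometries yields a barrier of 75.9 kcal/mol in electronic energy above the minimum at the reactant end of the path at ωB97M-V/def2-TZVP//B3LYP-D3(BJ)/def2-SVP in the gas phase. On the height, the blind forecast of 60.0 kcal/mol for the barrier in electronic energy above the minimum at the reactant end of the path at B3LYP-D3(BJ)/def2-SVP in the gas phase lies 11.3 kcal/mol under the calculated value. With regard to the position of the saddle point, the blind forecast that the transition state would be late holds: judged by how far the bond changes have come, the transition state is late.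

Beyond the top, the same four distances are worth reading again, with attention to the carbon to which C3 now stands closer: at 75% of the stretch of the path in which the bonds change the electronic energy at B3LYP-D3(BJ)/def2-SVP in the gas phase is 63.3 kcal/mol above the minimum at the reactant end of the path, with C3-C1 at 2.05 Å (bond order 0.67), O4-H6 at 0.99 Å (0.75), C9-C3 at 2.41 Å (0.10), O6-H6 at 1.70 Å (0.11).

Do the four bonds change together or one after the other? For the hydrogen and the new carbon-carbon bond the computed bond orders give a sequence: along the path O4-H6 changes before C3-C1. As to the midpoints of these two changes, O4-H6 is half changed at 34% of the stretch of the path in which the bonds change and C3-C1 is half changed at 63% of that stretch. The forecast that the methyl migration would run ahead of the hydrogen transfer therefore does not hold. For the two bonds to H6, the blind forecast that O6-H6 would change before O4-H6 along the path does not hold: along the path O6-H6 and O4-H6 change together. The forecast that the path would run in two stages does not hold: along the path the bonds change in one stage.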